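`Cl[C:6]1=[C:8](Cl)[C:7](=[O:10])[C:4](=[O:9])[O:5]1`

C4 is the atom to watch. The starting molecule has a five-membered ring that carries two chlorines and two carbonyl groups. C4 holds the carbonyl oxygen O9 and is bonded on one side to the ring oxygen O5. On its other side stands C7, which holds the carbonyl oxygen O10. Next to C7 comes C8 with a chlorine. C8 is joined by the ring's double bond to C6, which bears the second chlorine and is bonded to O5.

Drawn in full, the reaction is `Cl[C:6]1=[C:8](Cl)[C:7](=[O:10])[C:4](=[O:9])[O:5]1>>[O+:9]#[C-:4].Cl[C:6](=[O:5])[C:8](Cl)=[C:7]=[O:10]`.

The step drawn here, read from left to right, is a loss of carbon monoxide from a furan-2,3-dione to an alpha-oxoketene.

What has to happen to the bonds? Two bonds break, O5-C4 and C4-C7. Both belong to C4, which departs with O9 as carbon monoxide. C4-O9 rises to a triple bond, and in the other fragment O5-C6 rises to a double bond, C8-C6 drops to a single bond and C7-C8 rises to a double bond. C6 keeps its chlorine, and so does C8.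

Which of the two bonds of C4 should go first? The forecaster reasoned that C4-C7 would be the weaker bond, a link between two carbonyl carbons. It reasoned that stretching C4-C7 would let C7, C8 and O10 begin to take on ketene character. It thought that a positive charge would then rest on C4, where O5 could stabilise it. The forecaster argued that breaking O5-C4 would leave an acyl fragment on C7 with no comparable stabilisation. So C4-C7 was expected to lengthen ahead of O5-C4, which would give way only as the carbon monoxide departed.

How would the whole change be spread along the path? The forecaster expected a single concerted stage, with the two scissions out of step. It pictured the transition state roughly midway along the path. It reasoned that the two chlorines would raise the barrier slightly. The forecaster expected a barrier of the height that would suit a ring fragmentation of this kind.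

What does the calculation make of all this? What follows is electronic energy at B3LYP-D3(BJ)/def2-SVP in the gas phase wherever nothing else is named, with each barrier counted from the minimum at the reactant end of the path. Charges are IAO charges and bond orders are Wiberg bond orders in the IAO basis.

The pair to look at is O5-C4 and C4-C7, the two ring bonds of C4. 1% into the stretch of the path in which the bonds change, the electronic energy at B3LYP-D3(BJ)/def2-SVP in the gas phase stands at 3.6 kcal/mol above the minimum at the reactant end of the path; O5-C4 is 1.50 Å long (bond order 0.83), C4-C7 is 1.57 Å long (0.86).

Do the two bonds change together or one after the other? Each can be placed by the point on the path at which its change reaches its midpoint. O5-C4 is half changed at 19% of the stretch of the path in which the bonds change, and C4-C7 is half changed at 51% of that stretch. Regarding the sequence, the blind forecast that C4-C7 would change before O5-C4 along the path does not hold: along the path O5-C4 changes before C4-C7. The forecast that the path would run in one stage holds: the path has a single stage.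

Where does the transition state lie, and how high is it? The transition state comes at 52% of the stretch of the path in which the bonds change, and at the transition state, O5-C4 is further along than C4-C7. On the question of its place, the blind forecast that the transition state would be central does not hold: judged by how far the bond changes have come, the transition state is late. The calculation puts the climb at a 21.6 kcal/mol barrier in electronic energy above the minimum at the reactant end of the path at B3LYP-D3(BJ)/def2-SVP in the gas phase. Beside it stands a 22.4 kcal/mol barrier in electronic energy above the minimum at the reactant end of the path at ωB97M-V/def2-TZVP//B3LYP-D3(BJ)/def2-SVP in the gas phase. As for the height, the blind forecast of 32.0 kcal/mol for the barrier in electronic energy above the minimum at the reactant end of the path at B3LYP-D3(BJ)/def2-SVP in the gas phase was 10.4 kcal/mol too high.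

What remains of the two ring bonds of C4 beyond the transition state? 75% into the stretch of the path in which the bonds change, the electronic energy at B3LYP-D3(BJ)/def2-SVP in the gas phase stands at 19.4 kcal/mol above the minimum at the reactant end of the path; O5-C4 is 2.38 Å long (bond order 0.08), C4-C7 is 2.33 Å long (0.16). At 75% of that stretch the path is not yet at its end: the energy there lies 8.7 kcal/mol above the minimum at the product end of the path. The calculation gives a 10.7 kcal/mol reaction energy in electronic energy between the minima at the two ends of the path at B3LYP-D3(BJ)/def2-SVP in the gas phase.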